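`C[Si](C)(C)[C@H:2]1[C:6](=O)[CH:3]=[C:7]1c1ncco1>>C[Si](C)(C)/[CH:2]=[C:7](\c1ncco1)[CH:3]=[C:6]=O`

`C[Si](C)(C)[C@@H:2]1[C:6](=O)[CH:3]=[C:7]1C1OCCO1>>C[Si](C)(C)/[CH:2]=[C:7](\C1OCCO1)[CH:3]=[C:6]=O`

The pair shown is made of two reactions of a single class: from left to right as drawn, an electrocyclic ring opening of a cyclobutenone to a vinylketene each time.

The single change between the two structures is the group on C7: the oxazol-2-yl member carries an oxazole ring there, joined through the carbon between its nitrogen and its oxygen, and the 1,3-dioxolan-2-yl member carries a saturated five-membered ring, joined through the carbon between its two oxygens. On the left-hand side of each reaction stands a cyclobutenone, one molecule with a four-membered ring. That ring runs from C2, which bears the trimethylsilyl group, through the carbonyl carbon C6 and then C3 to C7, and C3 and C7 share its double bond. On the right-hand side stands one open-chain vinylketene, with the trimethylsilyl group on the alkene end C2 and the carbonyl oxygen on the ketene carbon C6. For both members alike, C6-C2 is lost, and the ring with it. C7-C2 rises to a double bond. C6-C3 rises to a double bond. C3-C7 drops to a single bond. The changed group stands on C7 on both sides, on an atom whose bonds change.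

Either member's reaction energy is a difference between the reactant and the product, each at its lowest located minimum: right-hand side less left-hand side; the structures of reactants and products were optimised once, at B3LYP-D3(BJ)/def2-SVP, and both levels use them; only the level changes; the reaction energies stay electronic and in the gas phase; a difference of 1.0 kcal/mol or less is too close to call; above that, the lower reaction energy is the more negative or less positive one. At B3LYP/def2-SVP the oxazol-2-yl member shows a reaction energy of -1.5 kcal/mol, the 1,3-dioxolan-2-yl member one of -4.4 kcal/mol; the 1,3-dioxolan-2-yl member's reaction energy is the lower of the two, by 2.9 kcal/mol. The oxazol-2-yl member's reaction energy at B3LYP-D3(BJ)/def2-SVP amounts to -1.5 kcal/mol, the 1,3-dioxolan-2-yl member's to -5.1 kcal/mol; the difference comes to 3.6 kcal/mol, and the lower value belongs to the 1,3-dioxolan-2-yl member. On paper, the 1,3-dioxolan-2-yl member's reaction forwards and the oxazol-2-yl member's backwards add up to an exchange, whose energy is the 1,3-dioxolan-2-yl member's reaction energy less the oxazol-2-yl member's. From B3LYP/def2-SVP to B3LYP-D3(BJ)/def2-SVP, 0.0 kcal/mol is the shift of the oxazol-2-yl member's reaction energy and -0.7 kcal/mol that of the 1,3-dioxolan-2-yl member's; with its sign, the difference is -2.9 kcal/mol before and -3.6 kcal/mol after the change, 0.7 kcal/mol apart. In this class, where 350 pairs of 307 reactions are counted, signs aside, the median is 0.6 kcal/mol for a reaction energy's shift and 0.4 kcal/mol for a difference's change, and 0.8 kcal/mol bounds the change in eight pairs out of ten; ranking is possible at B3LYP/def2-SVP for 253 pairs: at B3LYP-D3(BJ)/def2-SVP the ranking comes out the same in 238, opposite in none, too close to call in 15; this pair was itself counted. Given a further pair from this class, no correction is applied: the difference at B3LYP/def2-SVP is taken over at B3LYP-D3(BJ)/def2-SVP, and eight times out of ten that misses by 0.8 kcal/mol or less; of the 253 ranked pairs the ranking survives in 238; the 0.4 kcal/mol of a difference compares with 0.6 kcal/mol for a reaction energy on its own: larger, though not double; what is measured is the change of level, not the error of either level. The rule, applied to this pair, misses by 0.7 kcal/mol, within the 0.8 kcal/mol allowed; and the 1,3-dioxolan-2-yl member keeps the lower reaction energy from B3LYP/def2-SVP to B3LYP-D3(BJ)/def2-SVP.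

How often such an estimate holds was counted on some computed cases of the class; for further cases it may hold less often.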